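`CC(C)[N:2]=[N+:7]=[N-:1].C=CC(=O)[CH:3]=[CH2:5]`

The ring in which the bonds change has five atoms, N2, N7 and N1 of the azide chain and C5 and C3 of a carbon-carbon double bond, and the reaction as drawn is `CC(C)[N:2]=[N+:7]=[N-:1].C=CC(=O)[CH:3]=[CH2:5]>>C=CC(=O)[C@@H:3]1[N:1]=[N:7][N:2](C(C)C)[CH2:5]1`. The step drawn here, read from left to right, is a 1,3-dipolar cycloaddition of an azide to an alkene. N2 carries the isopropyl group. C3 carries the carbonyl group, whose other side ends in a vinyl group that stays unchanged in the product. Two bonds form, N2-C5 and N1-C3, and the five atoms close into the ring of `C=CC(=O)[C@H:3]1[CH2:5][N:2](C(C)C)[N:7]=[N:1]1`. N2-N7 and C5-C3, each drawn double in the reactants, each drops to a single bond. The transition state is s-cis: the carbonyl group on C3 has its oxygen on the same side of its bond to C3 as the double bond C5-C3.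

How high is this saddle point, and how does its height move with the kind of energy quoted and with the place where the count starts?

To begin, here the level is ωB97M-V/def2-TZVP//B3LYP-D3(BJ)/def2-SVP in the gas phase, energies are told in electronic energy and a barrier is measured from the separated molecules, save where something else is named. On that footing the calculation gives a 12.0 kcal/mol barrier above the separated molecules, in electronic energy at ωB97M-V/def2-TZVP//B3LYP-D3(BJ)/def2-SVP in the gas phase. Zero-point energy is the vibrational energy that a molecule keeps even in its lowest state. Once that term enters, the step shows a 13.5 kcal/mol barrier above the separated molecules, in electronic energy with zero-point energy at ωB97M-V/def2-TZVP//B3LYP-D3(BJ)/def2-SVP in the gas phase. The next kind along gives the step a 12.8 kcal/mol barrier above the separated molecules, in enthalpy at ωB97M-V/def2-TZVP//B3LYP-D3(BJ)/def2-SVP in the gas phase. Next in the sequence comes a 26.4 kcal/mol barrier above the separated molecules, in free energy (harmonic, 1 atm) at ωB97M-V/def2-TZVP//B3LYP-D3(BJ)/def2-SVP in the gas phase. The treatment of the low modes is the next thing to vary, and it gives a 26.8 kcal/mol barrier above the separated molecules, in free energy (low modes after Grimme, 1 atm) at ωB97M-V/def2-TZVP//B3LYP-D3(BJ)/def2-SVP in the gas phase. With the standard state changed, the two treatments give a 24.5 kcal/mol barrier above the separated molecules, in free energy (harmonic, 1 M) at ωB97M-V/def2-TZVP//B3LYP-D3(BJ)/def2-SVP in the gas phase and a 24.9 kcal/mol barrier above the separated molecules, in free energy (low modes after Grimme, 1 M) at ωB97M-V/def2-TZVP//B3LYP-D3(BJ)/def2-SVP in the gas phase.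

All of these count from the separated molecules. The two partners also form a complex at the reactant end of the path, and that minimum is a starting point of its own. Counted from this complex, the step has a 16.6 kcal/mol barrier above the complex of the two partners, in electronic energy at ωB97M-V/def2-TZVP//B3LYP-D3(BJ)/def2-SVP in the gas phase. The final treatment above, on the same zero, gives a 19.0 kcal/mol barrier above the complex of the two partners, in free energy (low modes after Grimme, 1 M) at ωB97M-V/def2-TZVP//B3LYP-D3(BJ)/def2-SVP in the gas phase. How far apart do the two zeros lie? Counted from the complex of the two partners the barrier in electronic energy at B3LYP-D3(BJ)/def2-SVP in the gas phase is 7.2 kcal/mol higher than counted from the separated molecules. The depth of the complex is no sharp number here: in a double-zeta basis close partners borrow each other's basis functions, and that lowers both the complex and the transition state by a few kcal/mol against the separated molecules.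

The path then reaches the ring. The step has a -20.1 kcal/mol reaction energy between the minima at the two ends of the path, in electronic energy at B3LYP-D3(BJ)/def2-SVP in the gas phase. The path shows a -25.2 kcal/mol reaction energy between the minima at the two ends of the path, in electronic energy at ωB97M-V/def2-TZVP//B3LYP-D3(BJ)/def2-SVP in the gas phase.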